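`C/[N:5]=[C:7](C(F)(F)F)/[CH:9]=[CH:8]\[O:1][SiH:4](C)C`

Read as drawn, both reactants carry a dimethylsilyl group on O1 and a methyl group on the imine nitrogen N5. From O1 the chain runs through C8 and C9 to C7, and C7 is double-bonded to N5. The step moves silicon across this chain from oxygen to nitrogen: N5-Si4 forms and O1-Si4 breaks. C7-C9 and C8-O1 each rise to a double bond, while N5-C7 and C9-C8 each drop to a single bond.

The two members differ in one group, the one on C7, an atom directly bonded to N5, the nitrogen that receives silicon. The trifluoromethyl member is `C/[N:5]=[C:7](/[CH:9]=[CH:8]\[O:1][SiH:4](C)C)C(F)(F)F`, with the group's carbon bonded directly to C7. The cyanomethyl member is `C/[N:5]=[C:7](/[CH:9]=[CH:8]\[O:1][SiH:4](C)C)CC#N`, with a methylene between C7 and the cyano group.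

What does this one change do to the barrier? The forecaster reasoned that the barrier would depend on how readily the lone pair of N5 could engage silicon. It expected the trifluoromethyl group to pull density out of N5 and to leave that nitrogen a weaker donor. The forecaster expected the methylene of the cyanomethyl group to buffer the effect of the cyano group on N5. It expected a withdrawing group on C7 to favour the reactant over the product as well. The forecaster reasoned that both effects would raise the barrier. The forecaster concluded that the cyanomethyl member would have the lower barrier, by a definite gap.

Unless something else is named, an energy here is an electronic energy at ωB97M-V/def2-TZVP on geometries from B3LYP-D3(BJ)/def2-SVP in the gas phase, and a barrier is counted from the reactant at its lowest located minimum. On the direction of the effect: the blind forecast that the cyanomethyl member would have the lower barrier does not hold: the barrier in electronic energy above the reactant at its lowest located minimum at ωB97M-V/def2-TZVP//B3LYP-D3(BJ)/def2-SVP in the gas phase for the trifluoromethyl member, 5.4 kcal/mol, is lower than that for the cyanomethyl member, 6.9 kcal/mol. The blind forecast of 2.5 kcal/mol for the gap by which the cyanomethyl member would lie below the other, both barriers taken in electronic energy above the reactant at its lowest located minimum at ωB97M-V/def2-TZVP//B3LYP-D3(BJ)/def2-SVP in the gas phase, came out 4.0 kcal/mol too large. Set member against member, the barrier in electronic energy above the reactant at its lowest located minimum at ωB97M-V/def2-TZVP//B3LYP-D3(BJ)/def2-SVP in the gas phase of the trifluoromethyl member lies 1.5 kcal/mol below that of the cyanomethyl member.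

Now the transition states. Bond orders are Wiberg bond orders in the IAO basis, at B3LYP-D3(BJ)/def2-SVP. The varied group stands next to N5. The bond to ask about next is N5-Si4, with O1-Si4 beside it. In the calculation, at the transition state of the trifluoromethyl member, N5-Si4 is further along than O1-Si4, and at the transition state of the cyanomethyl member, N5-Si4 is further along than O1-Si4. The two members are about the same in the mean share of their change in bond order that the two forming and breaking bonds have made, the share of its change in bond order that N5-Si4 has made, the share of its change in bond order that O1-Si4 has made and the synchronicity, all at the transition state. As to the position along the path, the transition state is central in both members.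

The step ends at `CN(/C(=C\C=O)C(F)(F)F)[SiH](C)C` for the trifluoromethyl member and at `CN(/C(=C\C=O)CC#N)[SiH](C)C` for the cyanomethyl member. Comparing these endpoints, the reaction energy in electronic energy between the separate, relaxed molecules of the two sides at ωB97M-V/def2-TZVP//B3LYP-D3(BJ)/def2-SVP in the gas phase for the trifluoromethyl member, 1.8 kcal/mol, is lower than that for the cyanomethyl member, 3.9 kcal/mol. On the geometries' own level, the barrier in electronic energy above the reactant at its lowest located minimum at B3LYP-D3(BJ)/def2-SVP in the gas phase for the cyanomethyl member, 5.9 kcal/mol, and that for the trifluoromethyl member, 4.9 kcal/mol, are about the same.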